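Read the reactant `[H]/N=[C:1](\[C:9](C)=O)[CH:2]=[CH2:4]` as drawn. C1 is the imine carbon, doubly bonded to nitrogen. It carries two carbon groups: the acetyl group through its carbonyl carbon C9, and a vinyl group made of C2 and the terminal methylene carbon C4. The acetyl group thus sits directly on the imine carbon, with the double bond of the vinyl group next door.

Two rearrangements are open from here, and both give up the same bond. In channel 1, `[H]/N=[C:1](\[C:9](C)=O)[CH:2]=[CH2:4]>>C[C:9](=O)[CH2:4][CH:2]=[C:1]=N`, C9-C1 breaks and C9-C4 forms, which places the acetyl group on the former vinyl terminus. In the drawn product C2-C4 drops to a single bond and C1-C2 rises to a double bond, giving a carbon chain with two cumulated double bonds running out to nitrogen. In channel 2, `[H]/N=[C:1](\[C:9](C)=O)[CH:2]=[CH2:4]>>[H]/N=[C:1]1/[CH2:4][CH:2]1[C:9](C)=O`, C9-C1 breaks as well. Here C9-C2 forms and C1-C4 closes, and C2-C4 drops to a single bond. The product is a three-membered carbon ring with the imine outside it and the acetyl group on the ring. In each channel the reacting atoms form a ring of four atoms at the transition state.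

What would one say from the structures alone? The forecaster reasoned that the first channel is a plain acyl shift with only one bond to make and one to give up. It thought the carbonyl oxygen could help the partly detached acetyl fragment, and it expected the open-chain product to form without any penalty from a small ring. For the second channel the forecaster argued that three bonds would have to change at one saddle point, and that the emerging small ring would burden it. The forecaster expected that channel 1 would have the lower barrier, and it guessed a moderate gap.

A word on conventions: energies are given in electronic energy at B3LYP-D3/TZVP in the gas phase, unless something else is named, and a barrier is counted from the reactant as the data set optimised it on its own. The energies are the RGD1 data set's own, at B3LYP-D3/TZVP; the set assigned each saddle point to its reaction with a trained classifier and reports no path followed from any of them at a DFT level; bond orders and charges are ours, at B3LYP-D3(BJ)/def2-SVP on the data set's geometries. On the ranking, the blind forecast that channel 1 would have the lower barrier holds: the barrier in electronic energy at B3LYP-D3/TZVP in the gas phase (above the reactant as the data set optimised it on its own) on channel 1, 73.1 kcal/mol, is lower than that on channel 2, 94.2 kcal/mol. As for the size of the difference, the blind forecast of 7.0 kcal/mol for the gap by which channel 1 would lie below the other, both barriers taken in electronic energy at B3LYP-D3/TZVP in the gas phase (above the reactant as the data set optimised it on its own), came out 14.1 kcal/mol too small. Among these two, channel 1 has the lower barrier of the two channels told here, and the barrier in electronic energy at B3LYP-D3/TZVP in the gas phase (above the reactant as the data set optimised it on its own) of channel 2 lies 21.1 kcal/mol above that of channel 1. The product sides differ too: the reaction energy in electronic energy at B3LYP-D3/TZVP in the gas phase (between the molecules of the two sides, each as the data set optimised it on its own) on channel 1, 3.7 kcal/mol, is lower than that on channel 2, 15.6 kcal/mol.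

Next, what the two saddle points look like. For what follows, by bond order is meant the Wiberg bond order in the IAO basis, by charge the IAO charge, at B3LYP-D3(BJ)/def2-SVP on the data set's geometries. In both cases the position is alike: the transition state is central in both channels. In the acyl shift, on average the two forming and breaking bonds stand at 51% of their change in bond order at the transition state of channel 1. In the ring closure, on average the three forming and breaking bonds stand at 44% of their change in bond order at the transition state of channel 2. Within that second saddle point C1-C4 is further along than C9-C2 at the transition state of channel 2, and at the transition state of channel 2, C9-C1 is less advanced than C1-C4. How evenly the bonds share the change is put in one number: the synchronicity at the transition state of channel 2, 0.70, is smaller than that at the transition state of channel 1, 0.93.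

Then the charges on the shared atoms. For the migrating carbonyl carbon, the charge on C9 at the transition state of channel 2, 0.40 e, is more positive than that at the transition state of channel 1, 0.37 e. For the imine carbon it leaves, the charge on C1 at the transition state of channel 2, 0.16 e, is more positive than that at the transition state of channel 1, 0.10 e. Does the charge on C1 go along with the barrier here? In this pair the lower barrier in electronic energy at B3LYP-D3/TZVP in the gas phase goes with the less positive charge on C1 at the transition state.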